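In `O=[S:2]1(=O)[CH2:3][C:9](Cl)=[C:1](C(F)F)[CH2:8]1>>O=[S:2]=O.FC(F)[C:1]([C:9](Cl)=[CH2:3])=[CH2:8]` the bonds that have to break are C3-S2 and C8-S2, and no new pair of atoms has to be joined. One molecule goes in and two come out. The starting material is a cyclic sulfone, a ring of five atoms: one sulfur carrying two oxygens, and four carbons. S2 sits between the methylene carbons C3 and C8, each with two hydrogens. Those two are joined to C9 and C1, the carbons of the ring's one double bond, and neither of these bears a hydrogen. C9 carries a chlorine and C1 a difluoromethyl group. With its two ring bonds gone, S2 leaves with both oxygens as a molecule of its own, sulfur dioxide. In the four-carbon fragment left behind, C3-C9 rises to a double bond, C1-C8 rises to a double bond, and C9-C1 drops to a single bond. That fragment is an open-chain diene with a methylene end at C3 and another at C8.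

We have computed 34 reactions of this reaction's class ourselves and counted them into a card (a summary in numbers, counted over reactions of one class); as drawn, each of them is a cheletropic loss of sulfur dioxide from a 3-sulfolene to a diene; these reactions all start from a 3,4-disubstituted 3-sulfolene with a chloro, methoxy, methoxycarbonyl or trifluoromethyl group on a double-bond carbon of the ring; in all they have 9 to 13 non-hydrogen atoms. The card's reactions differ from one another in the group on the other double-bond carbon. At ωB97M-V/def2-TZVP//B3LYP-D3(BJ)/def2-SVP in the gas phase, all energies are electronic; a barrier counts from the minimum at the reactant end of the path. From 30.8 kcal/mol to 35.3 kcal/mol run the middle eight tenths of the card's barriers; the median of all is 33.9 kcal/mol. How far the median of the others carries as an estimate, the members show: left out in turn and given it, they are missed by 1.7 kcal/mol on the mean; for 68% of them it lies within two kcal/mol. Made without this reaction, the estimate is 33.7 kcal/mol. This reaction's barrier from the calculation itself is 35.2 kcal/mol. Of the card's barriers eight in ten fill a range, and this one lies at its upper edge, within 0.1 kcal/mol of that end. The estimate is 1.5 kcal/mol too low; this miss is about as large as the card's mean error, 1.7 kcal/mol. For the two breaking bonds the card keeps two counts: one of the shorter and one of the longer in each reaction; at the saddle point, in eight of ten of the card's reactions the shorter breaking bond (C3-S2 here) measures between 2.07 Å and 2.23 Å; the card's estimate is 2.19 Å, the calculated length 2.22 Å; in eight of ten of the card's reactions the longer breaking bond (C8-S2 here) measures between 2.36 Å and 2.42 Å; the card's estimate is 2.40 Å, the calculated length 2.41 Å.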